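How close can someone come to this transition state from the drawn structures alone, you ask?

Let us begin with what the forecaster could see, and what it could not. It had the two structures, the list of bonds that change, the level of theory, the medium and the question asked. It had no number from the calculation. So let us look at the same drawing first: `C[C:6](C)=[S+:9][O-:4].O=C/[CH:8]=[CH:3]/C(F)(F)F>>C[C:6]1(C)[S:9][O:4][C@H:8](C=O)[C@H:3]1C(F)(F)F`. As drawn, from left to right, this step is a 1,3-dipolar cycloaddition of a sulfine (a thiocarbonyl oxide) to an alkene. Partner A is `C[C:6](C)=[S+:9][O-:4]`, which bears O4, C6 and S9, and partner B is `O=C/[CH:8]=[CH:3]/C(F)(F)F`, which bears C3 and C8.

Read the drawing atom by atom. In partner A, C6 carries two methyl groups and is double-bonded to S9. S9 carries a formal positive charge and is bonded to O4, which carries a formal negative charge. In partner B, C8 and C3 are joined by a double bond; C8 bears the aldehyde group and C3 bears the trifluoromethyl group. Two new bonds must form, C6-C3 and O4-C8. C3-C8 drops to a single bond, and so does C6-S9. The product as drawn holds a five-membered ring.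

Now the forecaster's reasoning. The forecaster reasoned that C6 would be the nucleophilic end of partner A. It pictured C3 as the most electrophilic carbon of partner B. The forecaster expected C6-C3 to be clearly shorter than O4-C8 at the transition state. The forecaster assumed that O4 would itself be nucleophilic and would keep the second bond from trailing too far. It expected a clear gap between the two distances but nothing extreme.

For the barrier, the trifluoromethyl group and the conjugated aldehyde should lower the empty orbital of partner B, and that should bring the barrier down. The forecaster judged that good matching of the partners would have to be balanced against the cost of bringing two molecules together and distorting them. It guessed its electronic barrier from that balance. The forecaster concluded that one bond on its way and the other still loose would make a central transition state.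

Here the calculation takes over. The path examined is exo, with the aldehyde's carbonyl group s-cis to the C3-C8 double bond, and its reacting atoms form a ring of five atoms. The path runs in one stage.

Start with the two new contacts. The optimised structure has C6-C3 at 2.19 Å at the transition state. The forecast of 2.15 Å for C6-C3 came out 0.04 Å too short, which counts as a hit. At the oxygen end of the ring, the calculation has O4-C8 at 2.11 Å. The forecast of 2.60 Å for O4-C8 came out 0.49 Å too long. The guess that C6-C3 would be clearly shorter than O4-C8 does not hold: O4-C8 is the shorter contact. For comparison, the finished ring has C6-C3 at 1.56 Å at the product end of the path and O4-C8 at 1.42 Å.

What of the bonds themselves? Here by bond order is meant the Wiberg bond order in the IAO basis, by charge the IAO charge, at B3LYP-D3(BJ)/def2-SVP. The bond order of C6-C3 at the transition state, 0.42, is larger than that of O4-C8, 0.35. Among the bonds already present in the reactants, the calculation has a bond order of 1.23 for C6-S9 at the transition state, a bond order of 1.41 for C3-C8 and a bond order of 1.15 for S9-O4. Next, C6-C3 has covered 43% of the way to its product bond order, and O4-C8 has covered 35% of the way to its product bond order. The two forming bonds have made 39% of their change in bond order on average. The blind forecast that the transition state would be central does not hold: the saddle point is early.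

How much charge crosses between the partners? In the calculation, partner A has given up 0.06 e of charge at the transition state, and partner B has taken up 0.06 e of charge at the transition state. Looking at single atoms, O4 starts with a charge of -0.80 e on O4 at the reactant end of the path and then shows a charge of -0.67 e on O4 at the transition state. C3 starts with a charge of -0.17 e on C3 at the reactant end of the path and then shows a charge of -0.22 e on C3 at the transition state.

That brings us to the energies. Throughout, barriers are counted from the separated molecules; unless something else is named they are given in electronic energy, in the gas phase, at ωB97M-V/def2-TZVP//B3LYP-D3(BJ)/def2-SVP. For the step from end to end, the calculation has a reaction energy in electronic energy between the separate, relaxed molecules of the two sides at ωB97M-V/def2-TZVP//B3LYP-D3(BJ)/def2-SVP in the gas phase that comes to -31.4 kcal/mol.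

What does it cost to bring the partners into shape? The electronic distortion energy of partner B at B3LYP-D3(BJ)/def2-SVP in the gas phase, 13.4 kcal/mol, is smaller than that of partner A, 19.6 kcal/mol. Set against those costs stands an electronic interaction energy of -26.2 kcal/mol between the two distorted partners at the transition state at B3LYP-D3(BJ)/def2-SVP in the gas phase.

And how high is the climb? The geometry level alone yields a barrier in electronic energy above the separated molecules at B3LYP-D3(BJ)/def2-SVP in the gas phase that comes to 6.9 kcal/mol. The reference figure for this step is a barrier in electronic energy above the separated molecules at ωB97M-V/def2-TZVP//B3LYP-D3(BJ)/def2-SVP in the gas phase that comes to 19.7 kcal/mol. The blind forecast of 17.0 kcal/mol for the barrier in electronic energy above the separated molecules at ωB97M-V/def2-TZVP//B3LYP-D3(BJ)/def2-SVP in the gas phase came out 2.7 kcal/mol too low.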